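`COC(=O)[C:9]#[N+:4][S-:3].O=C/[CH:7]=[CH:5]/c1ccco1`

I start with the atoms. In the first molecule, C9 carries the ester group and is bonded to N4, and N4 is bonded to S3. N4 holds the formal positive charge and S3 the formal negative one. In the second molecule, C7 and C5 are the two ends of the alkene. C7 carries the aldehyde group and C5 carries the furan ring.

Here is the step as drawn: `COC(=O)[C:9]#[N+:4][S-:3].O=C/[CH:7]=[CH:5]/c1ccco1>>COC(=O)[C:9]1=[N:4][S:3][C@@H:7](C=O)[C@@H:5]1c1ccco1`.

The step drawn here, read from left to right, is a 1,3-dipolar cycloaddition of a nitrile sulfide to an alkene.

I read the changes off the drawing. C9-C5 forms. S3-C7 forms. C5-C7 drops to a single bond. C9-N4 drops from a triple to a double bond. The product holds a new five-membered ring with nitrogen and sulfur in it.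

What is open? How high is the saddle point on the way to this ring? Does that height stay put when I change the kind of energy I quote? And where does the step end?

I fix the terms now: the level is ωB97M-V/def2-TZVP//B3LYP-D3(BJ)/def2-SVP in the gas phase and the energies are given in electronic energy, unless something else is named; a barrier is counted from the separated molecules.

The bare electronic energy comes first. The saddle point carries a 4.7 kcal/mol barrier in electronic energy above the separated molecules at ωB97M-V/def2-TZVP//B3LYP-D3(BJ)/def2-SVP in the gas phase.

Zero-point energy is my next stop. Here I get a 5.4 kcal/mol barrier in electronic energy with zero-point energy above the separated molecules at ωB97M-V/def2-TZVP//B3LYP-D3(BJ)/def2-SVP in the gas phase.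

Then enthalpy. The calculation lands on a 5.1 kcal/mol barrier in enthalpy above the separated molecules at ωB97M-V/def2-TZVP//B3LYP-D3(BJ)/def2-SVP in the gas phase.

Free energy comes next, with every vibration harmonic. I write down an 18.6 kcal/mol barrier in free energy (harmonic, 1 atm) above the separated molecules at ωB97M-V/def2-TZVP//B3LYP-D3(BJ)/def2-SVP in the gas phase. Going from electronic energy to free energy (harmonic, 1 atm) at B3LYP-D3(BJ)/def2-SVP in the gas phase raises the barrier, counted from the separated molecules, by 13.9 kcal/mol.

Now the soft vibrations. After Grimme, each vibration's entropy lies between that of a harmonic oscillator and that of a free rotor, the softer the vibration the closer to the rotor, while zero-point energy and enthalpy stay harmonic. That treatment brings me to a 19.6 kcal/mol barrier in free energy (low modes after Grimme, 1 atm) above the separated molecules at ωB97M-V/def2-TZVP//B3LYP-D3(BJ)/def2-SVP in the gas phase.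

The standard state is the last thing to switch, and I take each treatment in turn. The harmonic one shows a 16.7 kcal/mol barrier in free energy (harmonic, 1 M) above the separated molecules at ωB97M-V/def2-TZVP//B3LYP-D3(BJ)/def2-SVP in the gas phase. The one after Grimme shows a 17.7 kcal/mol barrier in free energy (low modes after Grimme, 1 M) above the separated molecules at ωB97M-V/def2-TZVP//B3LYP-D3(BJ)/def2-SVP in the gas phase.

Now the end of the path. This step shows a reaction energy in electronic energy between the minima at the two ends of the path at B3LYP-D3(BJ)/def2-SVP in the gas phase that comes to -26.9 kcal/mol. The same step shows a reaction energy in electronic energy between the minima at the two ends of the path at ωB97M-V/def2-TZVP//B3LYP-D3(BJ)/def2-SVP in the gas phase that comes to -41.9 kcal/mol.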